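What has to happen in `C=C[N:4]([NH:3][C:8](N)=[CH2:9])[CH3:2]>>C=C[N:4]=[CH2:2].[H]/[N:3]=[C:8](\N)[CH3:9]`? C9-H2 forms. H2-C2 breaks, and N3-N4 breaks. Around these three events the drawn structures shift their double bonds: C2-N4 rises to a double bond, C8-N3 rises to a double bond, and C9-C8 drops to a single bond. One molecule, `C=CN(C)NC(=C)N`, goes in; two come out, `C=CN=C` and `[H]/N=C(/C)N`.

How do the reacting atoms reach one another? H2 starts on C2, the methyl carbon on N4. N4 is bonded to N3, N3 to C8, and C8 to the methylene end C9, which takes up H2. At the saddle point the reacting atoms form a ring of six atoms: C2, H2, C9, C8, N3, N4.

The saddle point and the minima on both sides of it were optimised at B3LYP-D3(BJ)/def2-SVP in the gas phase. The two remaining levels enter as single points on those geometries. A sceptic then has to ask three things. By how much does the barrier of this step differ when the level is changed? How high is it at each level? What does the reaction energy come to at each?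

Before any energy, the convention has to be fixed: energies are given in electronic energy at B3LYP-D3(BJ)/def2-SVP in the gas phase, unless something else is named, and a barrier is counted from the minimum at the reactant end of the path.

What does the change of level do to the barrier? For the M06-2X single points, set against B3LYP-D3(BJ)/def2-SVP, M06-2X/def2-TZVP//B3LYP-D3(BJ)/def2-SVP raises the barrier, counted from the minimum at the reactant end of the path, by 7.1 kcal/mol, both in electronic energy in the gas phase. For the other set of single points, set against B3LYP-D3(BJ)/def2-SVP, ωB97M-V/def2-TZVP//B3LYP-D3(BJ)/def2-SVP raises the barrier, counted from the minimum at the reactant end of the path, by 6.5 kcal/mol, both in electronic energy in the gas phase.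

And the barriers themselves? Taken in the same order of levels, on the geometries optimised at B3LYP-D3(BJ)/def2-SVP, the saddle point's and those of the minima on both sides, the barrier in electronic energy above the minimum at the reactant end of the path in the gas phase comes to 41.0 kcal/mol at B3LYP-D3(BJ)/def2-SVP, 48.1 kcal/mol at M06-2X/def2-TZVP and 47.4 kcal/mol at ωB97M-V/def2-TZVP.

What remains is the energy between the two ends of the path. The level of the geometries gives a -12.0 kcal/mol reaction energy in electronic energy between the minima at the two ends of the path at B3LYP-D3(BJ)/def2-SVP in the gas phase. Next in the order stands a -14.5 kcal/mol reaction energy in electronic energy between the minima at the two ends of the path at M06-2X/def2-TZVP//B3LYP-D3(BJ)/def2-SVP in the gas phase. The third level yields a -15.6 kcal/mol reaction energy in electronic energy between the minima at the two ends of the path at ωB97M-V/def2-TZVP//B3LYP-D3(BJ)/def2-SVP in the gas phase.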